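`C[Si](C)(C)[C@H:1]1[CH:2]=[CH:3][O:5]1>>C[Si](C)(C)/[CH:1]=[CH:2]/[CH:3]=[O:5]`

`c1ccc(O[C@H:1]2[CH:2]=[CH:3][O:5]2)cc1>>c1ccc(O/[CH:1]=[CH:2]/[CH:3]=[O:5])cc1`

As drawn, from left to right, either reaction is a four-electron ring opening of a 2H-oxete.

Both reactions start from the same four-membered ring, made of three carbon atoms and one oxygen atom and holding one carbon-carbon double bond. The ring runs C1, C2, C3, O5 and back to C1. C1 is the saturated carbon, bonded to O5 and carrying one hydrogen; C2 and C3 are the two alkene carbons, and C3 is also bonded to O5. In both reactions the one bond that breaks is O5-C1, and no new bond forms between atoms that were previously unconnected. As drawn, C3-C2 drops to a single bond, C2-C1 rises to a double bond, and O5-C3 rises to a double bond. The one group that is changed sits on C1, an atom that loses a bond: the trimethylsilyl member has a silicon atom with three methyl groups attached to C1, and the phenoxy member has an oxygen atom bearing a phenyl ring attached to C1. Each product is an open-chain unsaturated aldehyde: C3 is the aldehyde carbon, O5 its oxygen, and the group stays on C1, trans to C3 across the new C2-C1 double bond.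

The two barriers have the same kind of zero: the reactant at its lowest located minimum; a gap is called only where it is larger than 1.0 kcal/mol; one set of geometries, from B3LYP-D3(BJ)/def2-SVP, serves both levels; the kind of energy and the medium stay the same throughout: electronic energy, in the gas phase.

The trimethylsilyl member's barrier stands at 31.4 kcal/mol and the phenoxy member's at 16.9 kcal/mol at M06-2X/def2-TZVP: the two lie 14.5 kcal/mol apart, and the phenoxy member has the lower barrier.

At ωB97M-V/def2-TZVP, the trimethylsilyl member has a barrier of 28.3 kcal/mol and the phenoxy member one of 14.5 kcal/mol; the gap is 13.8 kcal/mol, and the lower barrier is the phenoxy member's.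

Set against M06-2X/def2-TZVP, ωB97M-V/def2-TZVP moves the trimethylsilyl member's barrier by -3.1 kcal/mol and the phenoxy member's by -2.4 kcal/mol; taken as the phenoxy member's barrier less the trimethylsilyl member's, the gap is -14.5 kcal/mol at M06-2X/def2-TZVP and -13.8 kcal/mol at ωB97M-V/def2-TZVP, a move of 0.7 kcal/mol.

With 368 pairs of 264 reactions of this class counted, the sizes of the moves have these medians: 2.6 kcal/mol for a barrier, 0.2 kcal/mol for a gap; for eight of ten gaps the move is 0.4 kcal/mol or less; among the 296 pairs with a called gap at M06-2X/def2-TZVP the order is the same at ωB97M-V/def2-TZVP for 288, the other way round for none and too close to call for 8; this pair is one of those counted.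

For a further pair of this class, the estimate of the gap at ωB97M-V/def2-TZVP is the gap at M06-2X/def2-TZVP, to within 0.4 kcal/mol in eight cases of ten; a barrier by itself moves by 2.6 kcal/mol in the median, at least twice as far as a gap (0.2 kcal/mol); how true either level is lies outside these numbers.

This pair's own move of the gap, 0.7 kcal/mol, lies beyond the 0.4 kcal/mol that covers eight cases of ten; the phenoxy member has the lower barrier at M06-2X/def2-TZVP and at ωB97M-V/def2-TZVP alike: the order holds.

How often such an estimate holds was counted on some computed cases of the class; for further cases it may hold less often.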